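`C[NH:1][C:5]#N.C/[CH:7]=[C:9](\C)N`

The atoms at which the bonds change in this case, N1, C5, C7 and C9, form a ring of four atoms at the transition state. The two reactants are `C[NH:1][C:5]#N` and `C/[CH:7]=[C:9](\C)N`. In the former, N1 carries a methyl group and a hydrogen and is bonded to C5, the carbon of the cyano group. In the latter, C7 and C9 are the two carbons of a double bond; each carries a methyl group, and C9 carries an amino group as well. The product is `C[CH:7]([C:5]#N)[C:9](C)(N)[NH:1]C`. Reading reactants against product gives the list of changes. C5-C7 forms, which places the cyano group on C7. N1-C9 forms, which places the methylamino group on C9 beside the amino group already there. N1-C5 breaks. C9-C7 drops to a single bond. In sum, the nitrogen and the cyano carbon of one molecule are added across the double bond of the other, and the bond that joined them is given up.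

The drawn structures leave several matters open. Do these changes run at one pace, or one after the other? Where on the path does the transition state lie? How high is the barrier for passing through such a ring?

Two conventions are needed to follow the path: bond orders are Wiberg bond orders in the IAO basis, and energies are given in electronic energy at B3LYP-D3(BJ)/def2-SVP in the gas phase, unless something else is named, and a barrier is counted from the complex of the two partners.

The place to look at in the middle of the path is the ring itself, with its four atoms and the distances between them. In the calculation, 50% into the stretch of the path in which the bonds change, the electronic energy at B3LYP-D3(BJ)/def2-SVP in the gas phase stands at 46.9 kcal/mol above the complex of the two partners; C5-C7 is 1.60 Å long (bond order 0.79), N1-C9 is 2.15 Å long (0.33), N1-C5 is 1.52 Å long (0.82). As for the position of the saddle point, the transition state lies at 53% of the stretch of the path in which the bonds change.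

The top of the path is a 47.0 kcal/mol barrier in electronic energy above the complex of the two partners at B3LYP-D3(BJ)/def2-SVP in the gas phase. A single-point energy on the same geometry gives a 48.2 kcal/mol barrier in electronic energy above the complex of the two partners at ωB97M-V/def2-TZVP//B3LYP-D3(BJ)/def2-SVP in the gas phase.

On the question of sequence, what the calculation settles concerns the new carbon-carbon bond against each of the bonds at nitrogen. Along the path N1-C9 lags behind C5-C7. Likewise, along the path N1-C5 lags behind C5-C7.

What remains is the product end, where the point of interest is the separation of N1 from the cyano carbon and the state of the other contacts in the ring. There, 98% into the stretch of the path in which the bonds change, the electronic energy at B3LYP-D3(BJ)/def2-SVP in the gas phase stands at 12.1 kcal/mol above the complex of the two partners; C5-C7 is 1.47 Å long (bond order 1.02), N1-C9 is 1.51 Å long (0.93), N1-C5 is 2.16 Å long (0.12).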